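`C1CCC([C@@H:3]([CH:6]=[CH2:5])[S:1][C:2]#[N:8])C1>>C1CCC(/[CH:3]=[CH:6]/[CH2:5][N:8]=[C:2]=[S:1])C1`

`c1cc([C@H:3]([CH:6]=[CH2:5])[S:1][C:2]#[N:8])co1>>c1cc(/[CH:3]=[CH:6]/[CH2:5][N:8]=[C:2]=[S:1])co1`

The pair shown is made of two reactions of a single class: from left to right as drawn, a [3,3]-sigmatropic rearrangement of an allylic cyanate or thiocyanate to an isocyanate or isothiocyanate each time.

The same six labelled atoms carry the change in both reactions. The left-hand side of each is an allylic thiocyanate: S1 is bonded to C3 and to C2, C2 is triple-bonded to N8, and C3 also bears a vinyl group, in which C6 is double-bonded to the terminal carbon C5. The right-hand side of each is an allylic isothiocyanate, with the chain S1, C2, N8 now attached through N8 to C5. N8-C5 forms and S1-C3 breaks. C2-S1 rises to a double bond, and C3-C6 rises to a double bond. C6-C5 drops to a single bond, and N8-C2 drops to a double bond. The one group that is changed stands on C3: a saturated ring of five carbons in the cyclopentyl member, and a ring of four carbons and one oxygen in the 3-furyl member. On the left-hand side this group sits directly on C3, an atom that carries S1 and C6. On the right-hand side it again sits directly on C3, now an alkene carbon of C3-C6, and two atoms separate it from C5.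

For both members the reaction energy is taken between the reactant and the product, each at its lowest located minimum, right-hand side less left-hand side; reaction energies are ranked with their signs, the more negative being the lower, and not ranked at 1.0 kcal/mol or less apart; neither the kind of energy nor the level changes: each number is an electronic reaction energy at B3LYP-D3(BJ)/def2-SVP; the four numbers rest on the structures optimised in the gas phase.

Taken in the gas phase, the reaction energy is -12.3 kcal/mol in the cyclopentyl member's case and -16.8 kcal/mol in the 3-furyl member's: a difference of 4.5 kcal/mol, and the 3-furyl member lies lower.

In a conductor-like polarizable continuum model of acetonitrile the reaction energy of the cyclopentyl member is -10.1 kcal/mol and that of the 3-furyl member -15.2 kcal/mol: a difference of 5.1 kcal/mol, and the 3-furyl member lies lower.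

Subtracting the cyclopentyl member's reaction energy from the 3-furyl member's gives the energy of a formal exchange: the 3-furyl member's reaction forwards, the cyclopentyl member's backwards.

Between the gas phase and the conductor-like model of acetonitrile the shifts in reaction energy are +2.2 kcal/mol for the cyclopentyl member, +1.6 kcal/mol for the 3-furyl member; that takes the difference from -4.5 kcal/mol to -5.1 kcal/mol: a change of 0.6 kcal/mol.

From 147 reactions of this class 205 pairs were formed and counted: the median sizes are 2.8 kcal/mol for the shift of a reaction energy and 0.5 kcal/mol for the change of a difference; in eight pairs out of ten the change stays at 1.0 kcal/mol or less; for the 151 pairs that can be ranked in the gas phase, the ranking in the conductor-like model of acetonitrile is the same in 136, reversed in none and too close to call in 15; that count includes this pair.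

If a further pair from the class is to be judged, carry the difference in the gas phase over unchanged; eight times out of ten the difference in the conductor-like model of acetonitrile lies within 1.0 kcal/mol of that; the lower member stays the lower in 136 of 151 pairs that can be ranked; single reaction energies are shifted at least twice as much, 2.8 kcal/mol against 0.5 kcal/mol in the median; the accuracy of the continuum model is not what these counts test.

In this pair the difference changes by 0.6 kcal/mol, within the rule's 1.0 kcal/mol; and the 3-furyl member keeps the lower reaction energy from the gas phase to the conductor-like model of acetonitrile.

How often such an estimate holds was counted on some computed cases of the class; for further cases it may hold less often.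

The gas-phase reaction energies are better taken from ωB97M-V/def2-TZVP, which on the same geometries gives -4.4 kcal/mol for the cyclopentyl member and -7.7 kcal/mol for the 3-furyl member.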